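In `O=[C:3]1[CH:5]=[CH:4][C@H:1]1c1ccco1>>O=[C:3]=[CH:5]/[CH:4]=[CH:1]/c1ccco1` the groups at the reacting atoms can be read straight off the left-hand side: C1 carries a furan ring, attached through the ring carbon next to the furan oxygen, plus one hydrogen, and C3 next door carries the ketone oxygen. As drawn, from left to right, this step is an electrocyclic ring opening of a cyclobutenone to a vinylketene. The molecule on the left is a four-membered carbon ring holding a ketone and one double bond. Around that ring, C3 is the carbonyl carbon, bonded to C5 and to C1; C5 and C4 share the double bond; C4 is bonded to C1, which is drawn as a stereocentre. The molecule on the right is an open chain running from the ketene oxygen through C3, C5, C4 and C1 to the furan ring. No new pair of atoms is bonded on the product side. C3-C1 breaks, and that opens the four-membered ring. C3-C5 rises to a double bond, which gives C3 a double bond on each side, one to oxygen and one to C5. C5-C4 drops to a single bond. C4-C1 rises to a double bond, drawn E, and C1 is a stereocentre no longer.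

Reaction energies are differences between the minima at the two ends of the path; all energies are electronic energies in the gas phase; both levels are run on one set of geometries, from B3LYP-D3(BJ)/def2-SVP. This step's reaction energy reads -9.5 kcal/mol at M06-2X/def2-TZVP and -6.2 kcal/mol at ωB97M-V/def2-TZVP: the reaction energy shifts by +3.3 kcal/mol. In this class, with 127 steps counted, the shift has a median of +2.6 kcal/mol, eight of ten from +2.1 kcal/mol to +3.4 kcal/mol; this step is among those counted and lies inside that span. For a further step in this class, its reaction energy at M06-2X/def2-TZVP plus 2.6 kcal/mol stands for the one at ωB97M-V/def2-TZVP, with a margin of 0.8 kcal/mol (how far the span above reaches from its median); such a margin covers the move from one level to the other and says nothing of the error left at the second. This step by the rule: -9.5 kcal/mol plus 2.6 kcal/mol comes to -6.9 kcal/mol; the calculation at ωB97M-V/def2-TZVP has -6.2 kcal/mol, 0.7 kcal/mol away, inside the margin.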